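Start with what the drawing gives you. In `c1ccc([C:5](=[O:7])[SiH3:2])cc1` the carbonyl carbon C5 carries three things: the oxygen O7, the silyl group on Si2 and a phenyl ring. The step is drawn as `c1ccc([C:5](=[O:7])[SiH3:2])cc1>>c1ccc([C:5][O:7][SiH3:2])cc1`. Si2-O7 forms, Si2-C5 breaks and C5-O7 drops to a single bond, so the silyl group walks from carbon to oxygen. The second member is `[O:7]=[C:5]([SiH3:2])c1cccc([N+](=O)[O-])c1`. Its one change is a nitro group on the ring, meta to the ring carbon that holds C5. That group sits on no reacting atom and on no atom next to one.

The forecaster reasoned that silicon would leave its bonding electrons largely with carbon during the shift. C5 should then gather electron density. The forecaster expected the nitro group to stabilize that density through the sigma framework, even from the meta position. The forecaster thought the withdrawing ring would also slightly destabilize the reactant carbonyl. The forecaster expected the 3-nitrophenyl member to have the lower barrier and put a figure on the gap.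

What follows is electronic energy at ωB97M-V/def2-TZVP on geometries from B3LYP-D3(BJ)/def2-SVP in the gas phase wherever nothing else is named, with each barrier counted from the reactant at its lowest located minimum. In the calculation, on the order of the two members, the blind forecast that the 3-nitrophenyl member would have the lower barrier does not hold: the barrier in electronic energy above the reactant at its lowest located minimum at ωB97M-V/def2-TZVP//B3LYP-D3(BJ)/def2-SVP in the gas phase for the 3-nitrophenyl member, 29.4 kcal/mol, is higher than that for the phenyl member, 28.3 kcal/mol. The blind forecast of 1.5 kcal/mol for the gap by which the 3-nitrophenyl member would lie below the other, both barriers taken in electronic energy above the reactant at its lowest located minimum at ωB97M-V/def2-TZVP//B3LYP-D3(BJ)/def2-SVP in the gas phase, came out 2.6 kcal/mol too large. Read from one member to the other, the barrier in electronic energy above the reactant at its lowest located minimum at ωB97M-V/def2-TZVP//B3LYP-D3(BJ)/def2-SVP in the gas phase of the phenyl member lies 1.1 kcal/mol below that of the 3-nitrophenyl member.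

Now the transition states. Bond orders are Wiberg bond orders in the IAO basis, at B3LYP-D3(BJ)/def2-SVP. Si2-C5 stands on the carbon that carries the ring. Si2-O7 is the other bond to ask about. The two members are about the same in the mean share of their change in bond order that the two forming and breaking bonds have made, the share of its change in bond order that Si2-O7 has made, the share of its change in bond order that Si2-C5 has made and the synchronicity, all at the transition state. For the place of the saddle point along the path, the transition state is central in both members.

The phenyl product is drawn as `[SiH3:2][O:7][C:5]c1ccccc1`, with C5 now bearing only the ring and O7. At the end of the step, the reaction energy in electronic energy between the separate, relaxed molecules of the two sides at ωB97M-V/def2-TZVP//B3LYP-D3(BJ)/def2-SVP in the gas phase for the 3-nitrophenyl member, 26.4 kcal/mol, and that for the phenyl member, 26.3 kcal/mol, are about the same. One more comparison comes from the method that supplied the geometries: the barrier in electronic energy above the reactant at its lowest located minimum at B3LYP-D3(BJ)/def2-SVP in the gas phase for the 3-nitrophenyl member, 36.3 kcal/mol, is higher than that for the phenyl member, 35.0 kcal/mol.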